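Notes to self, starting from the drawing: `C=C[N:3]=[N+:7]=[N-:6].CC(C)OC[C:9]#[CH:5]>>C=C[n:3]1[n:7][n:6][cH:5][c:9]1COC(C)C`. N3 carries the vinyl group. C9 carries a methylene that leads through an oxygen to an isopropyl group, and C5, at the other end of the triple bond, carries a hydrogen. N7 sits between N3 and N6. The bonds that form are N3-C9 and N6-C5. The product is a five-membered ring of three nitrogens and two carbons, with the vinyl group and the ether side chain on adjacent ring atoms.

The step drawn here, read from left to right, is a 1,3-dipolar cycloaddition of an azide to an alkyne.

The forecaster reasoned that the vinyl group would withdraw slightly and make the azide a less willing partner. It thought that giving up part of the vinyl conjugation would cost a little at the transition state. The forecaster judged that the side chain would act as a plain alkyl group and would neither activate nor deactivate the triple bond. Having the two substituents adjacent was expected to raise the barrier. It concluded that the step should be slow under thermal conditions. The forecaster reasoned that trading two pi bonds for two new single bonds would release a great deal of energy. It expected the lost conjugation and the adjacent substituents to moderate that slightly.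

How high is the climb? The setting, unless another is named: electronic energy, ωB97M-V/def2-TZVP//B3LYP-D3(BJ)/def2-SVP, the gas phase, with a barrier measured from the separated molecules.

The calculation finds a barrier that comes to 18.0 kcal/mol above the separated molecules, in electronic energy at ωB97M-V/def2-TZVP//B3LYP-D3(BJ)/def2-SVP in the gas phase. The blind forecast of 26.0 kcal/mol for the barrier in electronic energy above the separated molecules at ωB97M-V/def2-TZVP//B3LYP-D3(BJ)/def2-SVP in the gas phase lies 8.0 kcal/mol over the calculated value.

With zero-point energy in the count, the step has a barrier that comes to 18.9 kcal/mol above the separated molecules, in electronic energy with zero-point energy at ωB97M-V/def2-TZVP//B3LYP-D3(BJ)/def2-SVP in the gas phase. The enthalpy of activation is the heat content of the saddle point minus that of the starting molecules, with zero-point and thermal energy included. In enthalpy, the step has a barrier that comes to 18.4 kcal/mol above the separated molecules, in enthalpy at ωB97M-V/def2-TZVP//B3LYP-D3(BJ)/def2-SVP in the gas phase. Free energy brings a barrier that comes to 31.5 kcal/mol above the separated molecules, in free energy (harmonic, 1 atm) at ωB97M-V/def2-TZVP//B3LYP-D3(BJ)/def2-SVP in the gas phase. The low modes after Grimme bring a barrier that comes to 32.3 kcal/mol above the separated molecules, in free energy (low modes after Grimme, 1 atm) at ωB97M-V/def2-TZVP//B3LYP-D3(BJ)/def2-SVP in the gas phase. The standard state comes next, and the harmonic treatment at that state has a barrier that comes to 29.6 kcal/mol above the separated molecules, in free energy (harmonic, 1 M) at ωB97M-V/def2-TZVP//B3LYP-D3(BJ)/def2-SVP in the gas phase. Grimme's low modes at the same state have a barrier that comes to 30.4 kcal/mol above the separated molecules, in free energy (low modes after Grimme, 1 M) at ωB97M-V/def2-TZVP//B3LYP-D3(BJ)/def2-SVP in the gas phase.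

Where does the count start? The complex of the two partners is the other zero, and from it the step has a barrier that comes to 21.6 kcal/mol above the complex of the two partners, in electronic energy at ωB97M-V/def2-TZVP//B3LYP-D3(BJ)/def2-SVP in the gas phase. The same zero in free energy carries a barrier that comes to 24.7 kcal/mol above the complex of the two partners, in free energy (harmonic, 1 M) at ωB97M-V/def2-TZVP//B3LYP-D3(BJ)/def2-SVP in the gas phase.

How far apart do the two zeros lie? Counted from the complex of the two partners the barrier in electronic energy at B3LYP-D3(BJ)/def2-SVP in the gas phase is 6.0 kcal/mol higher than counted from the separated molecules. One caution: in a basis of this size each partner borrows the other's basis functions once the two are close, which lowers the complex and the transition state by a few kcal/mol against the separated molecules (basis-set superposition).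

Now for where the step leads. The path has a -70.2 kcal/mol reaction energy between the minima at the two ends of the path, in electronic energy at ωB97M-V/def2-TZVP//B3LYP-D3(BJ)/def2-SVP in the gas phase. The geometry method has a -68.8 kcal/mol reaction energy between the minima at the two ends of the path, in electronic energy at B3LYP-D3(BJ)/def2-SVP in the gas phase. The free molecules have a -74.0 kcal/mol reaction energy between the separate, relaxed molecules of the two sides, in electronic energy at ωB97M-V/def2-TZVP//B3LYP-D3(BJ)/def2-SVP in the gas phase. The blind forecast of -60.0 kcal/mol for the reaction energy in electronic energy between the separate, relaxed molecules of the two sides at ωB97M-V/def2-TZVP//B3LYP-D3(BJ)/def2-SVP in the gas phase lies 14.0 kcal/mol over the calculated value.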